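`C1C[N+:3]([O-:2])=[CH:6]C1.C[C:8]([N+](=O)[O-])=[CH2:9]`

Five atoms make up the ring at the transition state: O2, N3, C6, C9 and C8. The whole reaction, with those atoms labelled, is `C1C[N+:3]([O-:2])=[CH:6]C1.C[C:8]([N+](=O)[O-])=[CH2:9]>>C[C@:8]1([N+](=O)[O-])[O:2][N:3]2CCC[C@H:6]2[CH2:9]1`. As drawn, from left to right, this step is a 1,3-dipolar cycloaddition of a nitrone to an alkene.

Take the two partners one at a time. The nitrone `[O-:2][N+:3]1=[CH:6]CCC1` is a five-membered ring in which N3 carries a positive charge and the oxygen O2 a negative one, and N3 is double-bonded to C6, a ring carbon with a single hydrogen on it. The alkene `[CH2:9]=[C:8](C)[N+](=O)[O-]` has its double bond between C8 and C9: C8 holds a methyl group and the nitro group, and C9 is a bare methylene end.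

Reading the labels across the arrow, two bonds form: C6-C9 joins the ring carbon to the methylene end, and O2-C8 joins the oxygen to the substituted alkene carbon. C6-N3 drops to a single bond, and C9-C8 drops to a single bond as well. The product `C[C@@:8]1([N+](=O)[O-])[CH2:9][C@@H:6]2CCC[N:3]2[O:2]1` holds two five-membered rings that share N3 and C6: the old one and a new one made of O2, N3, C6, C9 and C8. The methyl and nitro groups stay on C8, which now also bonds to O2. The nitro group is the reference group for the shape of the transition state, which is endo.

What is open is where the transition state lies and in what order the new bonds change. For all that comes next, energies are given in electronic energy at B3LYP-D3(BJ)/def2-SVP in the gas phase and a barrier is counted from the complex of the two partners, unless something else is named. Likewise, charges are IAO charges and bond orders are Wiberg bond orders in the IAO basis. The path runs in one stage.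

The atoms to watch are the pair C6 and C9 and the pair O2 and C8. Once 27% of the stretch of the path in which the bonds change lies behind, the electronic energy at B3LYP-D3(BJ)/def2-SVP in the gas phase has come to 7.8 kcal/mol above the complex of the two partners; C6-C9 measures 2.37 Å (bond order 0.18), O2-C8 measures 2.38 Å (0.11).

How high is the climb? The calculation gives a barrier of 12.0 kcal/mol at B3LYP-D3(BJ)/def2-SVP in the gas phase, in electronic energy, above the complex of the two partners, and beside it stands a barrier of 15.9 kcal/mol at ωB97M-V/def2-TZVP//B3LYP-D3(BJ)/def2-SVP in the gas phase, in electronic energy, above the complex of the two partners.

Where on the stretch does the transition state lie? 49% of the stretch of the path in which the bonds change lies before the transition state.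

Is it an early or a late transition state? At the transition state the two forming bonds stand, on average, at 39% of their change in bond order; under 40% counts as early and over 60% as late, so it is early; the per cent of the stretch measures something else, the place on the way.

Which of the two new bonds has come further there? C6-C9 is further along than O2-C8 at the transition state.

Do the two bonds change together or one after the other? Along the path C6-C9 changes before O2-C8.

And at what point is each of them half changed? C6-C9 is half changed at 49% of the stretch of the path in which the bonds change, and O2-C8 is half changed at 69% of that stretch.

Back to the same atoms, C6 and C9, O2 and C8, now past the transition state. Once 76% of the stretch of the path in which the bonds change lies behind, the electronic energy at B3LYP-D3(BJ)/def2-SVP in the gas phase has come to 1.8 kcal/mol above the complex of the two partners; C6-C9 measures 1.65 Å (bond order 0.87), O2-C8 measures 1.89 Å (0.58).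

From the point at 76% of that stretch the energy has 20.6 kcal/mol yet to fall to the minimum at the product end of the path. The step as a whole comes to a reaction energy of -18.8 kcal/mol at B3LYP-D3(BJ)/def2-SVP in the gas phase, in electronic energy, between the minima at the two ends of the path.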